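The reactant side holds a single molecule, `[H]/N=[C:7](/C#N)[C:9](=[O:2])[N:4](C)O`: an imine carbon that bears a cyano group and an amide carbonyl, whose nitrogen carries a methyl group and a hydroxyl group. The product side shows carbon monoxide, `[O+:2]#[C-:9]`, beside `[H]/N=[C:7](/C#N)[N:4](C)O`. N4-C7 forms, while C9-C7 breaks and N4-C9 breaks. In the calculation, the product end of the path is one complex in which the product molecules lie side by side.

Reactant end of the path, transition state, product end: in that order, the Wiberg orders (IAO basis, at B3LYP-D3(BJ)/def2-SVP) of the bonds that change: N4-C7 0.00, 0.54, 1.08; C9-C7 0.94, 0.48, 0.00; N4-C9 1.29, 0.81, 0.02; C9-O2 1.57, 1.87, 2.47. A synchronicity of 1 would mean that the bonds that form or break (N4-C7, C9-C7 and N4-C9) have all gone through the same share of their change in bond order at the transition state; it is 0.91, and the bonds that only change their order are not counted in it.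

In e, and once more in the order reactant end of the path, transition state, product end, the labelled atoms bear these IAO charges, at B3LYP-D3(BJ)/def2-SVP: O2 -0.50, -0.38, -0.19; C9 0.34, 0.16, 0.20; C7 0.09, 0.18, 0.21; N4 0.05, 0.09, -0.04. C9 is the carbonyl carbon of the amide, placed in the drawing between the imine carbon, the carbonyl oxygen and the nitrogen of the hydroxylamine group; on the way to the transition state C9 has become more negative by 0.18 e: the largest such shift among the labelled atoms. O2 is the carbonyl oxygen, bonded to C9 alone on both sides of the drawing, and it leaves with that carbon as carbon monoxide; on the way to the transition state O2 has become more positive by 0.12 e: the largest such shift among the labelled atoms. By the transition state about half of the shift in charge on the labelled atoms has taken place. Reactant end of the path, transition state, product end: in that order, the sum of the Wiberg orders of the changing bonds that end at one atom: C9 (C9-C7, N4-C9 and C9-O2): 3.80, 3.16, 2.49, the transition state's neither the lowest nor the highest of the three by as much as 0.10.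

For the extrusion of the carbonyl group from between the imine carbon and the amide nitrogen, the calculation yields a barrier in electronic energy above the minimum at the reactant end of the path at ωB97M-V/def2-TZVP//B3LYP-D3(BJ)/def2-SVP in the gas phase that comes to 77.4 kcal/mol.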